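The bonds to make and to break are named by their atom labels in this reaction: `CC(=O)/[CH:8]=[N+:6](/C)[O-:9].O=C(C(F)(F)F)[CH:5]=[CH2:3]>>CC(=O)[C@H:8]1[N:6](C)[O:9][C@H:5](C(=O)C(F)(F)F)[CH2:3]1`. The step drawn here, read from left to right, is a 1,3-dipolar cycloaddition of a nitrone to an alkene.

Two bonds have to be made: C8-C3 and O9-C5. Nothing breaks outright as drawn. C8-N6 drops to a single bond, and C3-C5 drops to a single bond. N6-O9 is drawn as a single bond on both sides.

The nitrone is an open chain of C8, N6 and O9. C8 carries one hydrogen and an acetyl group, and a double bond joins it to N6. N6 carries a methyl group and the formal plus charge. O9 is bonded to N6 alone and carries the formal minus charge. The alkene has a methylene end, C3, joined by a double bond to C5. C5 carries one hydrogen and a carbonyl group, and the carbon of that carbonyl group holds a trifluoromethyl group.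

The carbon end of the nitrone, C8, pairs with the methylene end of the alkene, C3. The oxygen end of the nitrone, O9, pairs with C5, the alkene carbon that bears the carbonyl group. The transition state is endo, with its reacting atoms in a ring of five atoms.

New in the product is a saturated ring of five atoms, closed by C8-C3 and O9-C5. Both formal charges are gone, and C8 and C5 are now stereocentres, each bearing one hydrogen and its carbonyl group.

Electronic energies in the gas phase, barriers from the complex of the two partners; both levels on geometries from B3LYP-D3(BJ)/def2-SVP. The two molecules first bind to a complex that lies 12.0 kcal/mol below them at B3LYP-D3(BJ)/def2-SVP; the saddle point lies above that complex and 0.1 kcal/mol below the separated molecules: hence the barriers here count from the complex. The depth of the complex is no sharp number here: in a double-zeta basis close partners borrow each other's basis functions, and that lowers both the complex and the transition state by a few kcal/mol against the separated molecules. +1.9 kcal/mol: by so much this step's barrier moves from B3LYP-D3(BJ)/def2-SVP, 11.9 kcal/mol, to B3LYP-D3(BJ)/def2-TZVP, 13.8 kcal/mol. Eight of ten of the 386 steps of its class computed alike show a move between +1.7 kcal/mol and +3.1 kcal/mol, with a median of +2.5 kcal/mol: this step lies inside that span. The barrier at B3LYP-D3(BJ)/def2-SVP with the class's median added came within 0.8 kcal/mol of the barrier at B3LYP-D3(BJ)/def2-TZVP in eight of ten or more of these steps: allow for as much on a next step of the class. For this step the sum is 14.4 kcal/mol and the barrier at B3LYP-D3(BJ)/def2-TZVP 13.8 kcal/mol: 0.6 kcal/mol apart, within the allowance; without the median added the miss is 1.9 kcal/mol; this step is one of the 386 steps counted.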